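`Cl[c:4]1o[cH:3][cH:8][cH:5]1.O=C[C:6](F)=[CH2:9]`

Bonds to keep straight: C4-C9 forms and C3-C6 forms. Nothing is drawn as broken outright. Of the bonds already there, C4-C5 drops to a single bond, C8-C3 drops to a single bond, C9-C6 drops to a single bond, and C5-C8 rises to a double bond.

The whole step reads `Cl[c:4]1o[cH:3][cH:8][cH:5]1.O=C[C:6](F)=[CH2:9]>>O=C[C@@:6]1(F)[C@H:3]2O[C@:4](Cl)([CH:5]=[CH:8]2)[CH2:9]1`. The ring compound is `Cl[c:4]1o[cH:3][cH:8][cH:5]1`: chlorine on C4, the ring oxygen joining C4 and C3, then C8 and C5 closing the five-membered ring. Its partner is `O=C[C:6](F)=[CH2:9]`: C6 carries the fluorine and the aldehyde group, C9 is the methylene end. So the chlorine-bearing carbon meets the methylene end, and C3 meets the fluorine-bearing carbon. The product is `O=C[C@@:6]1(F)[C@H:3]2O[C@:4](Cl)([CH:5]=[CH:8]2)[CH2:9]1`, where the old ring oxygen bridges C3 and C4.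

At the saddle point the reacting atoms C4, C5, C8, C3, C6 and C9 form a ring of six atoms; the approach is exo and the aldehyde carbonyl group is s-cis to the reacting C9-C6 double bond. Saddle point and minima on both sides were optimised at B3LYP-D3(BJ)/def2-SVP in the gas phase. All other levels are single points on those geometries.

Questions for myself. How high is the barrier at the geometry's own level? What number does each other level give for this saddle point? What does each give for the reaction energy? And by how much does each differ from the geometry's own level?

Convention, said once: barriers are counted from the separated molecules; unless something else is named they are given in electronic energy, in the gas phase, at B3LYP-D3(BJ)/def2-SVP.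

Barriers come before anything else. For this saddle point, on the geometries optimised at B3LYP-D3(BJ)/def2-SVP, the saddle point's and those of the minima on both sides, the barrier in electronic energy above the separated molecules in the gas phase comes to 13.7 kcal/mol at B3LYP-D3(BJ)/def2-SVP, 21.2 kcal/mol at B3LYP/6-31G(d), 13.0 kcal/mol at B3LYP-D3(BJ)/6-31G(d), 18.8 kcal/mol at M06-2X/def2-TZVP, 10.6 kcal/mol at PBE0-D3(BJ)/def2-SVP and 21.0 kcal/mol at ωB97X-D/def2-TZVP.

Now the reaction energies, same order of levels. The geometry's own level has a reaction energy in electronic energy between the separate, relaxed molecules of the two sides at B3LYP-D3(BJ)/def2-SVP in the gas phase that comes to -11.0 kcal/mol. Next in my notes is a reaction energy in electronic energy between the separate, relaxed molecules of the two sides at B3LYP/6-31G(d)//B3LYP-D3(BJ)/def2-SVP in the gas phase that comes to -5.5 kcal/mol. With the D3 term kept, the single points yield a reaction energy in electronic energy between the separate, relaxed molecules of the two sides at B3LYP-D3(BJ)/6-31G(d)//B3LYP-D3(BJ)/def2-SVP in the gas phase that comes to -13.3 kcal/mol. Then comes a reaction energy in electronic energy between the separate, relaxed molecules of the two sides at M06-2X/def2-TZVP//B3LYP-D3(BJ)/def2-SVP in the gas phase that comes to -12.4 kcal/mol. After that stands a reaction energy in electronic energy between the separate, relaxed molecules of the two sides at PBE0-D3(BJ)/def2-SVP//B3LYP-D3(BJ)/def2-SVP in the gas phase that comes to -19.3 kcal/mol. The final entry is a reaction energy in electronic energy between the separate, relaxed molecules of the two sides at ωB97X-D/def2-TZVP//B3LYP-D3(BJ)/def2-SVP in the gas phase that comes to -12.1 kcal/mol.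

Finally the shifts of the barrier against the geometry's own level, one level at a time. In electronic energy in the gas phase, the change from B3LYP-D3(BJ)/def2-SVP to B3LYP/6-31G(d)//B3LYP-D3(BJ)/def2-SVP raises the barrier, counted from the separated molecules, by 7.5 kcal/mol. In electronic energy in the gas phase, the change from B3LYP-D3(BJ)/def2-SVP to B3LYP-D3(BJ)/6-31G(d)//B3LYP-D3(BJ)/def2-SVP moves the barrier, counted from the separated molecules, by 0.7 kcal/mol, which counts as about the same. In electronic energy in the gas phase, the change from B3LYP-D3(BJ)/def2-SVP to M06-2X/def2-TZVP//B3LYP-D3(BJ)/def2-SVP raises the barrier, counted from the separated molecules, by 5.1 kcal/mol. In electronic energy in the gas phase, the change from B3LYP-D3(BJ)/def2-SVP to PBE0-D3(BJ)/def2-SVP//B3LYP-D3(BJ)/def2-SVP lowers the barrier, counted from the separated molecules, by 3.1 kcal/mol. In electronic energy in the gas phase, the change from B3LYP-D3(BJ)/def2-SVP to ωB97X-D/def2-TZVP//B3LYP-D3(BJ)/def2-SVP raises the barrier, counted from the separated molecules, by 7.3 kcal/mol.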